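In `O=[N+]([O-])/[CH:5]=[CH:7]/[CH:4]=[CH2:2]` a nitro group sits on C5, at one end of the chain of carbons C5, C7, C4 and C2, and in `CO/[CH:6]=[CH:3]/C=O` a methoxy group sits on C6 and a formyl group on C3. The product is `CO[C@H:6]1[C@H:5]([N+](=O)[O-])[CH:7]=[CH:4][CH2:2][C@@H:3]1C=O`. Its six-membered ring closes through the new bonds C2-C3 and C5-C6, while C4-C7 rises to a double bond and C2-C4, C7-C5 and C3-C6 each drop to a single bond. As drawn, from left to right, this step is a Diels-Alder reaction.

From the structures one would expect the nitro group to pull electron density out of the chain and to make C2 the most electrophilic site. The methoxy group should push density onto C3, and C3 should then meet C2 as its nucleophilic partner. That electronic match should lower the barrier, while lost conjugation should work against it. The forecaster pictured two pi bonds giving way to two carbon-carbon single bonds as the gain in energy. That gain should be partly offset by the same lost conjugation.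

Unless something else is named, barriers are counted from the separated molecules and given in electronic energy, in the gas phase, at ωB97M-V/def2-TZVP//B3LYP-D3(BJ)/def2-SVP. The path computed for this step runs through the endo saddle point. The calculation gives a 21.7 kcal/mol barrier at ωB97M-V/def2-TZVP//B3LYP-D3(BJ)/def2-SVP in the gas phase, in electronic energy, above the separated molecules. The blind forecast of 22.0 kcal/mol for the barrier in electronic energy above the separated molecules at ωB97M-V/def2-TZVP//B3LYP-D3(BJ)/def2-SVP in the gas phase came out 0.3 kcal/mol too high, which counts as a hit.

The same saddle point carries a 22.9 kcal/mol barrier at ωB97M-V/def2-TZVP//B3LYP-D3(BJ)/def2-SVP in the gas phase, in electronic energy with zero-point energy, above the separated molecules once zero-point energy enters. Enthalpy brings a 22.3 kcal/mol barrier at ωB97M-V/def2-TZVP//B3LYP-D3(BJ)/def2-SVP in the gas phase, in enthalpy, above the separated molecules. The next kind of energy, free energy, shows a 35.9 kcal/mol barrier at ωB97M-V/def2-TZVP//B3LYP-D3(BJ)/def2-SVP in the gas phase, in free energy (harmonic, 1 atm), above the separated molecules. The treatment of the low modes brings a 36.9 kcal/mol barrier at ωB97M-V/def2-TZVP//B3LYP-D3(BJ)/def2-SVP in the gas phase, in free energy (low modes after Grimme, 1 atm), above the separated molecules. The standard state of a free energy names the reference concentration of each species, and for dissolved molecules that reference is a concentration of unit molarity instead of a gas pressure. The molar standard state gives a 34.0 kcal/mol barrier at ωB97M-V/def2-TZVP//B3LYP-D3(BJ)/def2-SVP in the gas phase, in free energy (harmonic, 1 M), above the separated molecules, and with the low modes treated as before it gives a 35.0 kcal/mol barrier at ωB97M-V/def2-TZVP//B3LYP-D3(BJ)/def2-SVP in the gas phase, in free energy (low modes after Grimme, 1 M), above the separated molecules.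

The geometries can stay while the level of theory changes. With the saddle point and the minima on both sides kept as optimised at B3LYP-D3(BJ)/def2-SVP, the barrier in electronic energy above the separated molecules in the gas phase comes to 13.5 kcal/mol at B3LYP-D3(BJ)/def2-SVP, 19.6 kcal/mol at B3LYP-D3(BJ)/def2-TZVP, 16.3 kcal/mol at M06-2X/6-31G(d) and 21.7 kcal/mol at ωB97M-V/def2-TZVP. From B3LYP-D3(BJ)/def2-SVP to B3LYP-D3(BJ)/def2-TZVP//B3LYP-D3(BJ)/def2-SVP the barrier, counted from the separated molecules, rises by 6.1 kcal/mol; both barriers are in electronic energy in the gas phase. Likewise, from B3LYP-D3(BJ)/def2-SVP to M06-2X/6-31G(d)//B3LYP-D3(BJ)/def2-SVP the barrier, counted from the separated molecules, rises by 2.8 kcal/mol; both barriers are in electronic energy in the gas phase.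

Solvent comes last. For acetonitrile, going from the gas phase to a conductor-like polarizable continuum model of acetonitrile at B3LYP-D3(BJ)/def2-SVP, in electronic energy, raises the barrier, counted from the separated molecules, by 1.9 kcal/mol; going from the gas phase to the SMD (solvation model based on density) continuum model of acetonitrile at B3LYP-D3(BJ)/def2-SVP, in electronic energy, raises the barrier, counted from the separated molecules, by 1.5 kcal/mol. For toluene, going from the gas phase to a conductor-like polarizable continuum model of toluene at B3LYP-D3(BJ)/def2-SVP, in electronic energy, raises the barrier, counted from the separated molecules, by 1.1 kcal/mol; going from the gas phase to the SMD (solvation model based on density) continuum model of toluene at B3LYP-D3(BJ)/def2-SVP, in electronic energy, raises the barrier, counted from the separated molecules, by 1.6 kcal/mol.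

The step leads to the product ring. The path ends with a reaction energy of -33.8 kcal/mol at ωB97M-V/def2-TZVP//B3LYP-D3(BJ)/def2-SVP in the gas phase, in electronic energy, between the minima at the two ends of the path. The geometry's own level yields a reaction energy of -26.5 kcal/mol at B3LYP-D3(BJ)/def2-SVP in the gas phase, in electronic energy, between the minima at the two ends of the path. The two sides show a reaction energy of -37.5 kcal/mol at ωB97M-V/def2-TZVP//B3LYP-D3(BJ)/def2-SVP in the gas phase, in electronic energy, between the separate, relaxed molecules of the two sides. The blind forecast of -34.0 kcal/mol for the reaction energy in electronic energy between the separate, relaxed molecules of the two sides at ωB97M-V/def2-TZVP//B3LYP-D3(BJ)/def2-SVP in the gas phase came out 3.5 kcal/mol too high.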